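In `C/[C:9](=[N:4]/[O:8]O)[C:5](N)=O` the carbon C9 carries a methyl group, the amide carbon C5 and a double bond to N4. N4 in turn carries O8, and O8 carries a hydroxyl group: a chain of two oxygen atoms stands on the imine nitrogen. C5 carries an amino group and a carbonyl oxygen, and a single bond joins it to C9. The reaction as drawn is `C/[C:9](=[N:4]/[O:8]O)[C:5](N)=O>>C[C:9]#[N:4].N[C:5](=O)[O:8]O`.

Comparing the two sides, C5-C9 breaks, O8-N4 breaks and C5-O8 forms, so two bonds break and one forms. The unit of C9 and N4 keeps its methyl group and appears as `C[C:9]#[N:4]`, with a triple bond between C9 and N4 where the reactant has a double bond. The amide carbon C5 keeps its amino group and its carbonyl oxygen and appears in `N[C:5](=O)[O:8]O`, bonded to O8, which still carries its hydroxyl group. C5, C9, N4 and O8 are the reacting atoms, and at the transition state they form a ring of four atoms.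

From these structures the forecaster reasoned that O8-N4 was the weakest link, and it expected that bond to stretch first. Triple-bond character should then build at C9-N4, and only then should C5 swing over to O8 as C5-C9 severs. The forecaster pictured this sequence as one transition state with two distinguishable phases, so that the path would run in two stages. The transition state should stand roughly midway along the path. The forecaster argued that the weak link and the growing nitrile would pull the barrier down, and that the four-membered geometry and the reluctant migration of the acyl carbon would push it up.

Three questions come next: how high the climb is, where its top lies, and how the bonds stand to one another along the way. For what follows, unless something else is named, an energy here is an electronic energy at B3LYP-D3(BJ)/def2-SVP in the gas phase, and a barrier is counted from the minimum at the reactant end of the path. Alongside that convention, the charges are IAO charges and the bond orders are of Wiberg's kind, in the IAO basis.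

Where along the path does the top of the climb lie? The transition state lies at 60% of the stretch of the path in which the bonds change. The atom to watch there is C5, which has C9 as its partner in the reactant and O8 as its partner in the product. N4 is the other atom to watch, with O8 as its partner in the reactant. Around the ring of four atoms, at 60% of the stretch of the path in which the bonds change the electronic energy at B3LYP-D3(BJ)/def2-SVP in the gas phase is 43.2 kcal/mol above the minimum at the reactant end of the path, with C5-O8 at 1.72 Å (bond order 0.53), C5-C9 at 1.73 Å (0.59), O8-N4 at 2.07 Å (0.36).

For the step, the calculation gives a 43.2 kcal/mol barrier in electronic energy above the minimum at the reactant end of the path at B3LYP-D3(BJ)/def2-SVP in the gas phase. Beside it stands a 49.5 kcal/mol barrier in electronic energy above the minimum at the reactant end of the path at ωB97M-V/def2-TZVP//B3LYP-D3(BJ)/def2-SVP in the gas phase. On the height of the climb, the blind forecast of 30.0 kcal/mol for the barrier in electronic energy above the minimum at the reactant end of the path at B3LYP-D3(BJ)/def2-SVP in the gas phase lies 13.2 kcal/mol under the calculated value. As for the place of the saddle point, the blind forecast that the transition state would be central holds: judged by how far the bond changes have come, the transition state is central.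

Do the bonds change together or one after the other? A measure for each bond is the place on the path where its change reaches the middle. O8-N4 is half changed at 53% of the stretch of the path in which the bonds change, C5-O8 is half changed at 60% of that stretch, and C5-C9 is half changed at 66% of that stretch. At the transition state, O8-N4 is further along than C5-C9. Turning to the sequence of the bonds, the blind forecast that O8-N4 would change before C5-O8 along the path has the numbers leaning its way: they put O8-N4 ahead, though not by enough on every measure for a firm call.

What remains of the contacts between C5 and C9 and between O8 and N4 towards the far side of the stretch? At 99% of the stretch of the path in which the bonds change the electronic energy at B3LYP-D3(BJ)/def2-SVP in the gas phase is 2.7 kcal/mol below the minimum at the reactant end of the path, with C5-O8 at 1.42 Å (bond order 0.94), C5-C9 at 2.32 Å (0.04), O8-N4 at 2.27 Å (0.02). At 99% of that stretch the path is not yet at its end: the energy there lies 40.2 kcal/mol above the minimum at the product end of the path. The step comes with a reaction energy in electronic energy between the minima at the two ends of the path at B3LYP-D3(BJ)/def2-SVP in the gas phase that comes to -42.9 kcal/mol. The blind forecast that the path would run in two stages does not hold: the path has a single stage.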